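The question is which bonds change in `C[C@@H:5](C(=O)C(F)(F)F)[c:2]1[n:7][o:6][c:3](=O)[o:9]1>>C[C@@H:5](C(=O)C(F)(F)F)[N:7]=[C:2]=[O:9].O=[C:3]=[O:6]` and how high the barrier of this step stands.

C5-N7 has to form, and C5-C2, N7-O6 and C3-O9 have to break. C2-O9 rises to a double bond, and O6-C3 rises to a double bond.

The reactant `C[C@@H:5](C(=O)C(F)(F)F)[c:2]1[n:7][o:6][c:3](=O)[o:9]1` is built around a five-membered ring. Going round it from C2, the atoms are N7, O6, C3 and O9, and O9 closes the ring back to C2. C3 carries another oxygen outside the ring as a carbonyl group, which gives C3 three oxygen neighbours. C2 has N7, O9 and C5 as neighbours. The ring's carbon-nitrogen double bond, between C2 and N7, is drawn in the reactant and in the product alike. C5 stands outside the ring and carries a hydrogen, a methyl group and a carbonyl group whose carbon bears a trifluoromethyl group. No bond within these three groups stands among those that change.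

Now the ring. N7-O6 breaks and C3-O9 breaks, which cuts the ring into two fragments. One fragment holds C3, O6 and the carbonyl oxygen on C3. With O6-C3 as a double bond, this fragment is carbon dioxide, `O=C=O`. The other fragment holds C2, N7 and O9. In the product `C[C@H:5]([N:7]=[C:2]=[O:9])C(=O)C(F)(F)F` these three atoms form a chain with C2 in the middle, doubly bonded to N7 and to O9: an isocyanate group. C5 is no longer on C2 there. C5-C2 breaks and C5-N7 forms, so C5 passes from C2 to its neighbour N7. C5 keeps its hydrogen, its methyl group and its carbonyl group, and N7 becomes the atom that joins it to the isocyanate group. No atom is lost or gained: everything in the reactant reappears in the two products. All these changes belong to a single reaction step, with one saddle point between the reactant and the two products.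

Each number in a solvent rests on single points at the gas-phase geometries, in electronic energy at B3LYP-D3(BJ)/def2-SVP, and is set against the gas phase; the barrier is counted from the minimum at the reactant end of the path; up to 0.5 kcal/mol counts as about the same.

The calculation gives this step a barrier of 36.9 kcal/mol in the gas phase.

With the conductor-like model, acetonitrile raises the barrier by 1.3 kcal/mol; toluene raises it by 0.7 kcal/mol.

With SMD, acetonitrile raises the barrier by 1.4 kcal/mol; toluene raises it by 0.7 kcal/mol.

Which of the two continuum models is used, the conductor-like one or SMD, moves the barrier by no more than 0.5 kcal/mol for either solvent.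

By charge is meant the IAO charge.

The labelled atoms as drawn are C2, C3, C5, N7, O6 and O9: at them C5-N7 forms, C5-C2, N7-O6 and C3-O9 break, and C2-O9 and O6-C3 rise to double bonds.

The labelled atoms bear 0.38 e more charge, whatever its sign, at the transition state than at the reactant end of the path.

In every 100 steps computed alike whose labelled atoms bear over 0.10 e more charge, signs aside, at the transition state, acetonitrile in the conductor-like model lowers the barrier in 64, raises it in 16 and leaves it about the same in 20: this step belongs to the 16 with the higher barrier; in SMD acetonitrile raises this step's barrier.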